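In `FC(F)(F)c1ccc([C:9]([CH:6]=[CH2:5])=[N+:8]=[N-:7])cc1>>FC(F)(F)c1ccc([C:9]2=[CH:6][CH2:5][N:7]=[N:8]2)cc1`, the bond to be made is C5-N7, and what has to be broken?

The step drawn here, read from left to right, is a 1,5-electrocyclisation of a vinyldiazo compound to a 3H-pyrazole.

No connection between two atoms is drawn as broken. C5-C6 drops to a single bond. C6-C9 rises to a double bond. The carbon-nitrogen bond at C9 is drawn double on the left and single on the right.

What stands on each side of the arrow? One molecule stands on each side, and the two are built from the same atoms. On the left is an open chain: C9 bears the diazo group, with N8 bound to C9 and N7 at the end of the chain, and C9 also bears the vinyl group, whose end is C5. N8 carries a formal positive charge and N7 a formal negative charge. On the right, the molecule carries no formal charges, and it contains a ring of five atoms, two of them nitrogen. That ring is closed by the new bond C5-N7, which joins the two ends of the chain.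

What sits at the reacting atoms? C9 carries a benzene ring, and the trifluoromethyl group stands para to C9 on that ring. C5 carries two hydrogens, C6 carries one, and N7 carries none.

The class is one in which one molecule becomes another; geometries, harmonic frequencies and energies are all computed at B3LYP-D3(BJ)/def2-SVP in the gas phase; both reaction energies are taken between the reactant and the product, each at its lowest located minimum, the reactant side's energy being taken off the product side's; each species counts as an ideal gas at 1 atm, 298.15 K. This step has an electronic reaction energy of -8.1 kcal/mol; in free energy it stands at -4.8 kcal/mol: a correction of +3.3 kcal/mol. This correction is made of +0.4 kcal/mol in zero-point energy and thermal enthalpy and +2.9 kcal/mol in the entropy term. Class aside, over 14,077 computed steps in which one molecule becomes another, none larger than 26 non-hydrogen atoms, the corrections centre on a median of 0.0 kcal/mol, with four in five between -1.7 kcal/mol and +2.8 kcal/mol; for any such step of a class not counted here the electronic reaction energy stands as the estimate; margin 2.8 kcal/mol. In this class by itself 97 steps are counted: a median correction of +1.8 kcal/mol, with four in five from +1.0 kcal/mol to +2.4 kcal/mol; this step's own correction lies over that range. Knowing the class sharpens the estimate: add 1.8 kcal/mol to the electronic reaction energy of a further step to reach the one in free energy, margin 0.8 kcal/mol, as far as that range reaches from the median; both margins are on the correction between the two kinds of energy, neither on the level's own error. On this step the coarser rule adds nothing: -8.1 kcal/mol against -4.8 kcal/mol computed, 3.3 kcal/mol apart, outside the coarser rule's margin of 2.8 kcal/mol. By the class's rule the estimate is -8.1 kcal/mol plus 1.8 kcal/mol, or -6.3 kcal/mol: a gap of 1.5 kcal/mol to the computed -4.8 kcal/mol, outside that rule's margin of 0.8 kcal/mol; the nearer estimate is the class's.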